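Methyl member: `C[N-:7][N+:3]#[C:6]C(F)(F)F.C[C:5](C)=[CH2:8]>>C[N:7]1[N:3]=[C:6](C(F)(F)F)[C:5](C)(C)[CH2:8]1`

Acetyl member: `C[N-:7][N+:3]#[C:6]C(F)(F)F.CC(=O)[C:5](C)=[CH2:8]>>CC(=O)[C@@:5]1(C)[C:6](C(F)(F)F)=[N:3][N:7](C)[CH2:8]1`

The two reactions shown share their class: either one, taken from left to right as drawn, is a 1,3-dipolar cycloaddition of a nitrile imine to an alkene.

One swap separates the two: of the two methyl groups on C5 in the methyl member, the acetyl member has one replaced by an acetyl group. Left-hand side of each reaction: two separate molecules. One is the nitrile imine, the same in both members, its chain running from N7, which bears a methyl group and a formal negative charge, through N3, with a formal positive charge, to C6, which bears a trifluoromethyl group; N3-C6 is drawn as a triple bond. The other is the alkene, with a double bond C5-C8 and C8 as its methylene end. Right-hand side of each: one molecule, a five-membered ring of N7, N3, C6, C5 and C8, with neither formal charge left. Two bonds are new there: C6-C5 and N7-C8 form. C5-C8 drops to a single bond, and C6-N3 drops to a double bond. The changed group sits on C5 on both sides, directly on an atom whose bonds change: in the acetyl member's alkene on the doubly bonded carbon, in its product on the ring carbon joined to C6 and C8. The methyl member has its second methyl group in those same places.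

Gas phase and electronic energy are common to the four reaction energies; a difference of 1.0 kcal/mol or less is too close to call; above that, the lower reaction energy is the more negative or less positive one; structures are not part of the comparison: reactants and products are those optimised at B3LYP-D3(BJ)/def2-SVP for both levels; both reaction energies are defined alike: the difference between the separate, relaxed molecules of the two sides, with the left-hand side subtracted. The methyl member's reaction energy at M06-2X/def2-TZVP amounts to -69.8 kcal/mol, the acetyl member's to -66.5 kcal/mol: a difference of 3.3 kcal/mol, and the methyl member lies lower. At ωB97M-V/def2-TZVP the reaction energy of the methyl member is -73.0 kcal/mol and that of the acetyl member -70.2 kcal/mol; the difference comes to 2.8 kcal/mol, and the lower value belongs to the methyl member. The acetyl member's reaction energy less the methyl member's equals the energy of an exchange on paper, in which the acetyl member's reaction runs forwards and the methyl member's backwards. Putting ωB97M-V/def2-TZVP in place of M06-2X/def2-TZVP shifts the methyl member's reaction energy by -3.2 kcal/mol and the acetyl member's by -3.7 kcal/mol; the difference reads +3.3 kcal/mol at M06-2X/def2-TZVP and +2.8 kcal/mol at ωB97M-V/def2-TZVP and so changes by 0.5 kcal/mol. For this class the count runs over 149 pairs, which draw on 178 reactions: the median sizes are 3.3 kcal/mol for the shift of a reaction energy and 0.2 kcal/mol for the change of a difference; in eight pairs out of ten the change stays at 0.5 kcal/mol or less; a lower member is named at M06-2X/def2-TZVP in 97 pairs; at ωB97M-V/def2-TZVP that member stays lower in 94, gives way in none, and the call is too close in 3; that count includes this pair. For one more pair from the class, take the difference as it stands at M06-2X/def2-TZVP and use that value at ωB97M-V/def2-TZVP: eight pairs out of ten stay within 0.5 kcal/mol; the lower member stays the lower in 94 of 97 pairs that can be ranked; one reaction energy alone shifts by 3.3 kcal/mol in the median, at least double the 0.2 kcal/mol of a difference; the accuracy of either level is not what these counts test. In this pair the difference changes by 0.5 kcal/mol, within the rule's 0.5 kcal/mol; at M06-2X/def2-TZVP as at ωB97M-V/def2-TZVP, the lower reaction energy belongs to the methyl member.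

How often such an estimate holds was counted on some computed cases of the class; for further cases it may hold less often.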